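Look at the groups on and next to the reacting atoms in this reaction: `C[C:3](C)=[C:7](N)O.C=[CH:6][O:1]C>>C=[CH:6][C:3](C)(C)[C:7](N)(O)[O:1]C`. A class here gathers steps in which the same bonds change; in this step a carbon-carbon bond forms, a carbon-oxygen bond forms, a carbon-oxygen bond breaks and a carbon-carbon double bond becomes a single bond; its fellow members are steps that start from two molecules, from a public data set, recomputed here. The sorting looks at the changing bonds and at which of them share an atom, at nothing beyond in the molecules; the members hold up to 10 non-hydrogen atoms.

What sits on the left of the arrow? One molecule is a tetrasubstituted alkene: C3 carries two methyl groups, C7 carries an amino group and a hydroxyl group, and a double bond joins C3 to C7. The other is methyl vinyl ether. Its C6 carries one hydrogen and a methylene end, joined by a double bond, and a single bond runs from C6 to O1, the ether oxygen, which carries the methyl group.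

Which bonds change, and between which atoms? Start at the ether oxygen: C6-O1 breaks, and O1 takes a new partner as O1-C7 forms. C6 finds its new partner in C3: C6-C3 forms. The C7-C3 double bond drops to a single bond. At the saddle point, the reacting atoms C3, C7, O1 and C6 form a ring of four atoms.

What is new in the product? C3 now bears two methyl groups, C7 and the vinyl group through C6, and that makes it a quaternary carbon. C7 now bears an amino group, a hydroxyl group, C3 and a methoxy group through O1, three heteroatoms on a single carbon.

Counted from the separated molecules: electronic energies, gas phase, geometries from B3LYP-D3(BJ)/def2-SVP throughout. Between M06-2X/def2-TZVP and ωB97M-V/def2-TZVP this step's barrier moves by -3.9 kcal/mol: from 45.9 kcal/mol to 42.0 kcal/mol. Eight of ten of the 179 steps of its class computed alike show a move between -4.1 kcal/mol and -1.7 kcal/mol, with a median of -2.8 kcal/mol: this step lies inside that span. In eight of ten or more of these steps the class's median, added to the barrier at M06-2X/def2-TZVP, gave the barrier at ωB97M-V/def2-TZVP to within 1.3 kcal/mol: on a next step of the class computed alike allow for that much. Left as it stands, this step's 45.9 kcal/mol at M06-2X/def2-TZVP lies 3.9 kcal/mol from its barrier at ωB97M-V/def2-TZVP; adding the median gives 43.1 kcal/mol and leaves 1.1 kcal/mol: within the allowance. The 179 steps counted include this step.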